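`[CH:1]#[N+:8][O-:7].CO[C:5]1=[CH:4]CCCC1`

C1 and O7 are the atoms I look at, and each must form a new bond. They are the two ends of `[CH:1]#[N+:8][O-:7]`. Their partners are C4 and C5, the two carbons of the ring double bond in `CO[C:5]1=[CH:4]CCCC1`. C4-C5 drops to a single bond. C1-N8 is a triple bond as drawn on the left and a double bond as drawn on the right. C5 carries the methoxy group, and C4 carries a hydrogen. The two ring carbons differ, so the two ends can be matched to them in two ways.

I write the fork down. On the methoxy-bearing carbon at carbon path, C1-C5 forms and O7-C4 forms: `[CH:1]#[N+:8][O-:7].CO[C:5]1=[CH:4]CCCC1>>CO[C@@:5]12CCCC[C@@H:4]1[O:7][N:8]=[CH:1]2`. The product is `CO[C@:5]12[CH:1]=[N:8][O:7][C@H:4]1CCCC2`, with C5 bonded to C1. On the methoxy-bearing carbon at oxygen path, C1-C4 forms and O7-C5 forms: `[CH:1]#[N+:8][O-:7].CO[C:5]1=[CH:4]CCCC1>>CO[C@:5]12CCCC[C@H:4]1[CH:1]=[N:8][O:7]2`. The product is `CO[C@:5]12CCCC[C@H:4]1[CH:1]=[N:8][O:7]2`, with C5 bonded to O7. In each transition state the reacting atoms form a ring of five atoms: C1, N8, O7, C4 and C5. The shape is shared. The pairing differs.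

Three things are open for me. How far has each new bond come at each transition state? How high is each barrier from the shared zero? Which pairing has the lower barrier, and what sets the two transition states apart?

I take the bonds now. By bond order is meant the Wiberg bond order in the IAO basis, at B3LYP-D3(BJ)/def2-SVP. I walk the methoxy-bearing carbon at carbon path to its saddle point. C1-C5 has made 36% of its change in bond order at the transition state of the methoxy-bearing carbon at carbon path. O7-C4 has made 26% of its change in bond order.

Now I swap the pairing and walk the methoxy-bearing carbon at oxygen path to its saddle point. C1-C4 has made 34% of its change in bond order at the transition state of the methoxy-bearing carbon at oxygen path. O7-C5 has made 14% of its change in bond order. Which of these two bonds has come further on this path? C1-C4 is further along than O7-C5 at the transition state of the methoxy-bearing carbon at oxygen path.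

The bonds are settled, and I need heights. Energies are given in electronic energy at ωB97M-V/def2-TZVP//B3LYP-D3(BJ)/def2-SVP in the gas phase, unless something else is named, and a barrier is counted from the separated molecules. I put the two barriers side by side. From the methoxy-bearing carbon at oxygen path to the methoxy-bearing carbon at carbon path the barrier in electronic energy above the separated molecules at ωB97M-V/def2-TZVP//B3LYP-D3(BJ)/def2-SVP in the gas phase goes up by 2.9 kcal/mol, from 17.4 kcal/mol to 20.3 kcal/mol. That gives me the verdict on the fork. The methoxy-bearing carbon at oxygen path is favoured over the methoxy-bearing carbon at carbon path, of the paths computed.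

Then I look at the other end of each path, the two products. How do they stand against the starting molecules? The reaction energy in electronic energy between the separate, relaxed molecules of the two sides at ωB97M-V/def2-TZVP//B3LYP-D3(BJ)/def2-SVP in the gas phase on the methoxy-bearing carbon at oxygen path, -51.8 kcal/mol, is lower than that on the methoxy-bearing carbon at carbon path, -44.0 kcal/mol.

Now I set the transition states side by side. How much of the bond change has each one made on average? The mean share of their change in bond order that the two forming bonds have made at the transition state of the methoxy-bearing carbon at carbon path, 31%, is larger than that at the transition state of the methoxy-bearing carbon at oxygen path, 24%. How evenly do the two new bonds share that change? The synchronicity at the transition state of the methoxy-bearing carbon at oxygen path, 0.59, is smaller than that at the transition state of the methoxy-bearing carbon at carbon path, 0.83. Where do the saddle points stand on their paths? The transition state is early in both paths.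

One question stays open for me: how do the barriers look with the method that made the geometries? The barrier in electronic energy above the separated molecules at B3LYP-D3(BJ)/def2-SVP in the gas phase on the methoxy-bearing carbon at carbon path, 15.3 kcal/mol, is higher than that on the methoxy-bearing carbon at oxygen path, 10.9 kcal/mol.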